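`Cc1oc[n:6][cH:7]1`

Three atoms make up the ring in which everything happens: N6, C7 and H7. In the reactant `Cc1oc[n:6][cH:7]1`, N6 and C7 are neighbours in a five-membered ring that also holds an oxygen atom, and H7 sits on C7. The carbon next to C7 bears a methyl group and is bonded to the ring oxygen.

What has to change? In the product `Cc1[o+]c[nH:6][c-:7]1`, the former H7 stands on N6. The hydrogen moves from one ring atom to its direct neighbour. C7-H7 breaks and N6-H7 forms. As drawn, C7 is left with a formal negative charge and the ring oxygen carries a formal positive charge. The whole step is `Cc1oc[n:6][cH:7]1>>Cc1[o+]c[nH:6][c-:7]1`. Nothing else in the skeleton is redrawn, and the methyl group stays where it is.

Three questions are open. How many stages does the path have? Where on it does the transition state lie? How high is the barrier?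

The number of stages comes up at once, and the calculation gives a plain result: the path has a single stage.

Two conventions are needed to follow H7 on its way. For the bonds, the charges are IAO charges and the bond orders are of Wiberg's kind, in the IAO basis. For the heights, energies are given in electronic energy at B3LYP-D3(BJ)/def2-SVP in the gas phase, unless something else is named, and a barrier is counted from the minimum at the reactant end of the path.

Where does each of the two bonds reach the middle of its own change? For the bond to carbon, the calculation gives that C7-H7 reaches half of its change at 47% of the stretch of the path in which the bonds change. For the bond to nitrogen, N6-H7 reaches half of its change at 52% of that stretch.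

Where is the top of the path? According to the calculation, the transition state comes at 56% of that stretch. Measured on the bonds themselves, judged by how far the bond changes have come, the transition state is central.

What does the three-membered ring look like at that place? The thing to look at is H7 between its two partners, with its distance to each and the bond order on each side. In the calculated path, 56% into the stretch of the path in which the bonds change, the electronic energy at B3LYP-D3(BJ)/def2-SVP in the gas phase stands at 91.0 kcal/mol above the minimum at the reactant end of the path; N6-H7 is 1.16 Å long (bond order 0.49), C7-H7 is 1.39 Å long (0.36).

How high is that as a barrier? The calculation gives a 91.0 kcal/mol barrier in electronic energy above the minimum at the reactant end of the path at B3LYP-D3(BJ)/def2-SVP in the gas phase. A single-point energy on the same geometries gives a 91.0 kcal/mol barrier in electronic energy above the minimum at the reactant end of the path at ωB97M-V/def2-TZVP//B3LYP-D3(BJ)/def2-SVP in the gas phase.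

What remains is the far side of the path, toward the product. The things to look at there are what is left between C7 and H7, how the N6-H7 distance stands, and where the energy lies. By the calculation, 89% into the stretch of the path in which the bonds change, the electronic energy at B3LYP-D3(BJ)/def2-SVP in the gas phase stands at 78.1 kcal/mol above the minimum at the reactant end of the path; N6-H7 is 1.04 Å long (bond order 0.78), C7-H7 is 1.67 Å long (0.07).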